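In `C[C:5](C)=[NH:4].C[C:2](=O)[NH2:8]>>C[C:2](=O)[NH:4][C:5](C)(C)[NH2:8]`, the bonds to be made are C5-N8 and N4-C2, and the bond to be broken is C2-N8. By its class are meant the steps of two public data sets, computed anew, that share its pattern of bonds formed, broken and changed in order between the same elements. The first molecule is the imine of acetone. Its carbon C5 carries two methyl groups and is joined by a double bond to N4, and N4 bears one hydrogen. The second molecule is acetamide: C2 carries a methyl group, a doubly bonded oxygen and the nitrogen N8, and N8 bears two hydrogens. Neither molecule carries a formal charge, and neither contains a ring. The reacting atoms are therefore the two carbons C2 and C5 and the two nitrogens N4 and N8, one carbon and one nitrogen from each molecule. C5-N4 drops to a single bond, and its two atoms stay bonded. The carbon-oxygen double bond at C2 is drawn on each side of the arrow, and every methyl group stays on its carbon. No hydrogen changes its atom as drawn: N4 bears one and N8 bears two on each side. At the saddle point, C5, N4, C2 and N8 form a ring of four atoms. The two molecules become one open-chain product, whose new bonds are C5-N8 and N4-C2. In it, C5 bears two methyl groups, N4 and N8, all through single bonds. C2 bears its methyl group, its oxygen and now N4 in place of N8, and N4 links C2 to C5. Barriers from the separated molecules, in electronic energy, in the gas phase, on geometries optimised at B3LYP-D3(BJ)/def2-SVP. This step's barrier is 46.5 kcal/mol at M06-2X/def2-TZVP and 45.8 kcal/mol at ωB97M-V/def2-TZVP: it moves by -0.7 kcal/mol. Of its class 106 steps are computed alike: for them that move has a median of -0.8 kcal/mol, and eight of ten lie between -1.7 kcal/mol and 0.0 kcal/mol: this step lies inside that span. What to allow for on a next step of this class computed alike: 0.9 kcal/mol around the barrier at M06-2X/def2-TZVP with the class's median added, as in eight of ten or more of these steps. For this step the sum is 45.7 kcal/mol and the barrier at ωB97M-V/def2-TZVP 45.8 kcal/mol: 0.1 kcal/mol apart, within the allowance; with nothing added the two barriers lie 0.7 kcal/mol apart; this step is itself among the 106 steps counted.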